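The forecaster could see the drawn structures and the bonds that change, and it could see no number from the calculation. The reaction as drawn is `O=[N+]([O-])/[CH:6]=[CH:9]/C1CC1.C1CC1[C:10](=[O:7])[O:2][OH:5]>>O=[N+]([O-])[C@@H:6]1[C@@H:9](C2CC2)[O:5]1.C1CC1[C:10]([OH:7])=[O:2]`. As drawn, from left to right, this step is an epoxidation of an alkene by a peracid (the Prilezhaev reaction). Here partner A is `O=[N+]([O-])/[CH:6]=[CH:9]/C1CC1`, which bears C6 and C9, and partner B is `[O:7]=[C:10]([O:2][OH:5])C1CC1`, which bears O2, O5, O7, H5 and C10.

Reading the drawing, C6 carries the nitro group and C9 carries a cyclopropyl group. A second cyclopropyl group stands on C10 of the acid. O5 must lose its bonds to O2 and H5 and take up bonds to both C6 and C9, closing a ring as C6-C9 drops to a single bond. H5 must end up on O7, where C10-O7 drops to a single bond and O2-C10 rises to a double bond.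

The forecaster reasoned that the nitro group would make the double bond a poor partner for the electrophilic oxygen, so the barrier should be noticeably higher than for a simple alkyl alkene. The forecaster judged that the cyclopropyl group on C9 could not make up for this. For the proton, the forecaster reasoned that H5 should stay mostly bound to O5 at the transition state. It expected the transfer to finish only as the peroxide bond finally ruptured. O5-H5 should then be only slightly stretched, and H5-O7 should be a strong but incomplete contact. The forecaster argued that oxygen transfer to this alkene would need heavy stretching of O5-O2 with the carbon-oxygen bonds still long. The forecaster concluded that the transition state would be central.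

Now to the calculation. Unless something else is named, barriers are counted from the complex of the two partners and given in electronic energy, in the gas phase, at ωB97M-V/def2-TZVP//B3LYP-D3(BJ)/def2-SVP.

What does it cost to bend the two partners into shape? The electronic distortion energy of partner B at B3LYP-D3(BJ)/def2-SVP in the gas phase, 32.4 kcal/mol, is larger than that of partner A, 2.1 kcal/mol. The 2.1 kcal/mol of electronic energy to distort partner A, the 32.4 kcal/mol of electronic energy to distort partner B and the electronic interaction energy of -18.1 kcal/mol between them add up to the barrier of 16.4 kcal/mol in electronic energy above the separated molecules at B3LYP-D3(BJ)/def2-SVP in the gas phase. For the climb from the complex, the calculation gives a 33.2 kcal/mol barrier at ωB97M-V/def2-TZVP//B3LYP-D3(BJ)/def2-SVP in the gas phase, in electronic energy, above the complex of the two partners. The blind forecast of 22.0 kcal/mol for the barrier in electronic energy above the complex of the two partners at ωB97M-V/def2-TZVP//B3LYP-D3(BJ)/def2-SVP in the gas phase proved 11.2 kcal/mol too low. Over the whole path comes a -48.5 kcal/mol reaction energy at ωB97M-V/def2-TZVP//B3LYP-D3(BJ)/def2-SVP in the gas phase, in electronic energy, between the minima at the two ends of the path.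

The saddle point has a single imaginary frequency of 473i cm-1, and the path runs in one stage.

Take the proton next. The peracid starts with an O5-H5 distance of 0.99 Å at the reactant end of the path, and the optimised structure has an O5-H5 distance of 1.03 Å at the transition state. The forecast of 1.02 Å for O5-H5 proved 0.01 Å too short, which counts as a hit. The receiving side shows an H5-O7 distance of 1.52 Å, against an H5-O7 distance of 0.98 Å at the product end of the path. The blind forecast of 1.55 Å for H5-O7 at the transition state proved 0.03 Å too long, which counts as a hit.

Then the heavy atoms. The oxygen in transit stands with a C6-O5 distance of 1.93 Å and a C9-O5 distance of 2.08 Å. The peroxide link starts from an O5-O2 distance of 1.43 Å at the reactant end of the path and reaches an O5-O2 distance of 1.89 Å at the transition state.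

Lengths alone leave open how much bonding has shifted. By bond order is meant the Wiberg bond order in the IAO basis, by charge the IAO charge, at B3LYP-D3(BJ)/def2-SVP. Charge comes into it as well: partner A has given up 0.33 e of charge at the transition state, and partner B has taken up 0.33 e of charge at the transition state. The alkene carbons show a bond order of 1.38 for C6-C9 at the transition state, and the acid end has a bond order of 1.50 for C10-O7 and a bond order of 1.35 for O2-C10.

Now bond by bond. O5-O2 has covered 52% of the way to its product bond order. C6-O5 has covered 41% of the way to its product bond order, and C9-O5 has covered 32% of the way to its product bond order. On the proton's side, O5-H5 has covered 17% of the way to its product bond order, and H5-O7 has covered 19% of the way to its product bond order. The several forming and breaking bonds have made 32% of their change in bond order on average. The blind forecast that the transition state would be central does not hold: this is an early transition state.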